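`CS(=O)(=O)[C:1]([CH:8]=[CH2:2])=[CH2:7].C[C:3](C(=O)C(F)(F)F)=[CH2:4]`

Start with the groups, class, before anything moves. You see C1 carrying a methylsulfonyl group, with C7 and C8 as its carbon neighbours on the chain, and C2 and C7 are methylene ends. On the other molecule, C3 carries a methyl group and the trifluoroacetyl group, and C4 beside it is a methylene end. Here is the whole step as drawn: `CS(=O)(=O)[C:1]([CH:8]=[CH2:2])=[CH2:7].C[C:3](C(=O)C(F)(F)F)=[CH2:4]>>CS(=O)(=O)[C:1]1=[CH:8][CH2:2][C@:3](C)(C(=O)C(F)(F)F)[CH2:4][CH2:7]1`.

The step drawn here, read from left to right, is a Diels-Alder reaction.

Which bonds must change? C2-C3 and C7-C4 are the new bonds, and the product holds a ring of six atoms. C8-C1 rises to a double bond. C2-C8 drops to a single bond, C1-C7 drops to a single bond, and C3-C4 drops to a single bond. In the product, C3 is bonded to four carbons.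

What should such a pairing cost? The forecaster reasoned that the sulfonyl group would leave the diene electron-poor. It reasoned that the trifluoroacetyl group would leave the dienophile electron-poor too. It thought this mismatch would widen the frontier-orbital gap and raise the barrier. It judged that forming a bond to the disubstituted C3 would add to the cost. And the energy released? It reasoned that trading two pi bonds for two sigma bonds should make the step exothermic. It expected the quaternary centre and the lost enone conjugation to trim that gain.

Now you need a common footing. The setting, unless another is named: electronic energy, ωB97M-V/def2-TZVP//B3LYP-D3(BJ)/def2-SVP, the gas phase, with a barrier measured from the separated molecules.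

How high is the saddle point, then? The calculation gives a 13.6 kcal/mol barrier at ωB97M-V/def2-TZVP//B3LYP-D3(BJ)/def2-SVP in the gas phase, in electronic energy, above the separated molecules. The blind forecast of 23.0 kcal/mol for the barrier in electronic energy above the separated molecules at ωB97M-V/def2-TZVP//B3LYP-D3(BJ)/def2-SVP in the gas phase came out 9.4 kcal/mol too high.

Does that number stay put if you change the method? In the calculation, one set of structures, the saddle point and the minima on both sides as optimised at B3LYP-D3(BJ)/def2-SVP, gives a barrier in electronic energy above the separated molecules in the gas phase of 4.3 kcal/mol at B3LYP-D3(BJ)/def2-SVP, 8.9 kcal/mol at M06-2X/6-31G(d), 2.6 kcal/mol at PBE0-D3(BJ)/def2-SVP, 11.7 kcal/mol at ωB97X-D/6-311+G(d,p) and 13.6 kcal/mol at ωB97M-V/def2-TZVP. Now compare each method with the one that made the geometries. In one direction, set against B3LYP-D3(BJ)/def2-SVP, PBE0-D3(BJ)/def2-SVP//B3LYP-D3(BJ)/def2-SVP lowers the barrier, counted from the separated molecules, by 1.7 kcal/mol; both barriers are in electronic energy in the gas phase. In the other direction, set against B3LYP-D3(BJ)/def2-SVP, M06-2X/6-31G(d)//B3LYP-D3(BJ)/def2-SVP raises the barrier, counted from the separated molecules, by 4.6 kcal/mol; both barriers are in electronic energy in the gas phase. Likewise, set against B3LYP-D3(BJ)/def2-SVP, ωB97X-D/6-311+G(d,p)//B3LYP-D3(BJ)/def2-SVP raises the barrier, counted from the separated molecules, by 7.4 kcal/mol; both barriers are in electronic energy in the gas phase.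

And what about a solvent around the molecules? Here, at B3LYP-D3(BJ)/def2-SVP, in electronic energy, a conductor-like polarizable continuum model of acetonitrile in place of the gas phase moves the barrier, counted from the separated molecules, by 0.6 kcal/mol: the two values count as about the same. In the same way, at B3LYP-D3(BJ)/def2-SVP, in electronic energy, the SMD (solvation model based on density) continuum model of acetonitrile in place of the gas phase moves the barrier, counted from the separated molecules, by 0.0 kcal/mol: the two values count as about the same. Next, at B3LYP-D3(BJ)/def2-SVP, in electronic energy, a conductor-like polarizable continuum model of toluene in place of the gas phase moves the barrier, counted from the separated molecules, by 0.3 kcal/mol: the two values count as about the same. Then, at B3LYP-D3(BJ)/def2-SVP, in electronic energy, the SMD (solvation model based on density) continuum model of toluene in place of the gas phase moves the barrier, counted from the separated molecules, by 0.2 kcal/mol: the two values count as about the same.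

Where does the step lead? You get a reaction energy of -35.8 kcal/mol at B3LYP-D3(BJ)/def2-SVP in the gas phase, in electronic energy, between the minima at the two ends of the path. Next comes a reaction energy of -41.4 kcal/mol at ωB97M-V/def2-TZVP//B3LYP-D3(BJ)/def2-SVP in the gas phase, in electronic energy, between the minima at the two ends of the path. The step also has a reaction energy of -47.2 kcal/mol at ωB97M-V/def2-TZVP//B3LYP-D3(BJ)/def2-SVP in the gas phase, in electronic energy, between the separate, relaxed molecules of the two sides. The blind forecast of -40.0 kcal/mol for the reaction energy in electronic energy between the separate, relaxed molecules of the two sides at ωB97M-V/def2-TZVP//B3LYP-D3(BJ)/def2-SVP in the gas phase came out 7.2 kcal/mol too high.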